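The forecaster thought first of the six-membered ring with its four nitrogens and of what an alkyne should do to it. The step as drawn is `Clc1ccccc1-[c:1]1[n:10][n:7][cH:9][n:2][n:11]1.CO[C:4]#[CH:5]>>CO[C:4]1=[CH:5][C@:1]2(c3ccccc3Cl)[N:10]=[N:7][C@H:9]1[N:2]=[N:11]2`. The step drawn here, read from left to right, is a Diels-Alder reaction of an azine with an alkyne. Partner A is `Clc1ccccc1-[c:1]1[n:10][n:7][cH:9][n:2][n:11]1`, which bears C1, N2, N7, C9, N10 and N11, and partner B is `[CH:5]#[C:4]OC`, which bears C4 and C5.

What must change? Two carbon-carbon bonds form, C1-C5 and C9-C4, so C4 and C5 come to bridge C1 and C9 of the old ring. The methoxy group stays on C4, the chloroaryl group stays on C1, and C9 and C5 each keep their hydrogen.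

Where on the path should the saddle point lie? The forecaster reasoned that the ring would give up its stability in exchange for two strong new bonds. It concluded that the step should run strongly downhill and that the transition state should be early.

What should the two new bonds look like at that point? The forecaster reasoned that the four nitrogens would pull density out of the ring carbons. It reasoned that the methoxy group would push density onto the terminal carbon C5. The forecaster expected C1-C5 to be the shorter bond at the transition state, with C9-C4 clearly longer. The forecaster thought the chloroaryl group on C1 would keep C1-C5 from getting too short.

How high should the climb be? The forecaster judged a ring with one aryl group and one free hydrogen to be a good partner. It reasoned that the methoxy group would help further, while it expected an alkyne to be stiffer than an alkene. The forecaster inferred a barrier from the balance of these two, and it assumed that the zero-point correction would raise it slightly above the bare electronic value.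

What kind of path does the calculation find? The path has a single stage, and its saddle point carries a single imaginary frequency of 494i cm-1. Of the stretching of the two forming bonds in the imaginary mode, C1-C5 makes up 53%.

How long is the bond at C5 at this saddle point? The optimised structure has C1-C5 at 2.09 Å at the transition state. The forecast of 2.15 Å for C1-C5 turned out 0.06 Å too long, which counts as a hit.

And the bond at C4? In the calculation the same structure shows C9-C4 at 2.26 Å. The forecast of 2.45 Å for C9-C4 turned out 0.19 Å too long. For scale, the finished bicycle offers C1-C5 at 1.49 Å at the product end of the path and C9-C4 at 1.50 Å.

By bond order is meant the Wiberg bond order in the IAO basis, by charge the IAO charge, at B3LYP-D3(BJ)/def2-SVP. With that settled, how far have these two bonds come? The saddle point carries a C1-C5 bond order of 0.38 at the transition state and a C9-C4 bond order of 0.25. C1-C5 has covered 37% of the way to its product bond order, and C9-C4 has covered 25% of the way to its product bond order. On average the two forming bonds stand at 31% of their change in bond order, and the pair stands at a synchronicity of 0.82 at the transition state. The blind forecast that the transition state would be early holds: the saddle point is early.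

What is the old ring doing meanwhile? In the drawn product, N11-N2 and N10-N7 each rise to a double bond, and C1-N11, C1-N10, N2-C9 and N7-C9 each drop to a single bond, while outside the old ring C5-C4 drops from a triple to a double bond. At the saddle point the two nitrogen pairs stand at an N11-N2 bond order of 1.60 at the transition state and an N10-N7 bond order of 1.59. The ring bonds at C1 show a C1-N11 bond order of 1.19 and a C1-N10 bond order of 1.20. Those at C9 show an N2-C9 bond order of 1.28 and an N7-C9 bond order of 1.27. The alkyne unit of partner B has a C5-C4 bond order of 2.34.

What does it cost to reach this point? The level is ωB97M-V/def2-TZVP//B3LYP-D3(BJ)/def2-SVP in the gas phase, the energies are given in electronic energy with zero-point energy and a barrier is counted from the separated molecules, unless something else is named. The electronic distortion energy of partner B at B3LYP-D3(BJ)/def2-SVP in the gas phase, 11.7 kcal/mol, is smaller than that of partner A, 19.2 kcal/mol. Against that distortion stands an electronic interaction energy of -20.0 kcal/mol between the two distorted partners at the transition state at B3LYP-D3(BJ)/def2-SVP in the gas phase. The electronic climb comes out as a 10.8 kcal/mol barrier at B3LYP-D3(BJ)/def2-SVP in the gas phase, in electronic energy, above the separated molecules. Over the whole step the calculation has a -46.6 kcal/mol reaction energy at ωB97M-V/def2-TZVP//B3LYP-D3(BJ)/def2-SVP in the gas phase, in electronic energy with zero-point energy, between the separate, relaxed molecules of the two sides. For the climb itself it settles on a 16.5 kcal/mol barrier at ωB97M-V/def2-TZVP//B3LYP-D3(BJ)/def2-SVP in the gas phase, in electronic energy with zero-point energy, above the separated molecules. The blind forecast of 16.0 kcal/mol for the barrier in electronic energy with zero-point energy above the separated molecules at ωB97M-V/def2-TZVP//B3LYP-D3(BJ)/def2-SVP in the gas phase turned out 0.5 kcal/mol too low, which counts as a hit.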